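`CC(=O)[N-:1]/[N+:8](C)=[N:2]/C.C1CC1[CH:5]=[CH2:6]`

The ring of atoms in which the bonds change has five members at the saddle point, N1, N8, N2, C5 and C6, and the reaction as drawn names them: `CC(=O)[N-:1]/[N+:8](C)=[N:2]/C.C1CC1[CH:5]=[CH2:6]>>CC(=O)[N:1]1[N:8](C)[N:2](C)[C@@H:5](C2CC2)[CH2:6]1`

The step drawn here, read from left to right, is a 1,3-dipolar cycloaddition of an azimine to an alkene.

What are the two molecules? The azimine is a chain of three nitrogens. N1 at one end bears an acetyl group and a negative formal charge, N8 in the middle bears a methyl group and a positive formal charge, and N2 at the other end bears a methyl group and is drawn double to N8. The alkene carries a cyclopropyl group and a hydrogen on C5, and C6 is its methylene end.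

Which bonds change? Two bonds form: N2-C5 joins the methyl-bearing end of the chain to the cyclopropyl-bearing carbon, and N1-C6 joins the acetyl-bearing end to the methylene end. C5-C6 drops to a single bond, and N2-N8 drops to a single bond. The saddle point is the exo one.

What is new in the product? A ring of five atoms now stands, its ring bonds all single and its nitrogens free of formal charge, and C5 is a stereocentre.

The two barriers are taken from the separated molecules; one level serves throughout, B3LYP-D3(BJ)/def2-SVP in the gas phase, for geometries and harmonic frequencies too; in this class two molecules meet at the saddle point. At absolute zero the vibrations still hold energy, the zero-point energy; its change up to the saddle point corrects the electronic barrier. This step's barrier is 2.1 kcal/mol in electronic energy and 3.7 kcal/mol with zero-point energy: a correction of +1.6 kcal/mol. Counted over 198 of the class's steps, the correction has a median of +1.6 kcal/mol; the middle four fifths reach from +1.2 kcal/mol to +2.0 kcal/mol; the step told here lies inside that range. With only the electronic barrier of a further step in hand: add 1.6 kcal/mol, keep 0.4 kcal/mol as margin; at least four of five counted steps lay inside. Here: 3.7 kcal/mol by the sum, 3.7 kcal/mol by the calculation: 0.0 kcal/mol apart, inside the margin. With the geometries unchanged, a better level, ωB97M-V/def2-TZVP, gives this step an electronic barrier of 9.1 kcal/mol.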